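Here is today's step on the board: `COC(=O)C[C:5]#[N+:1][S-:4].CS/[CH:2]=[CH:3]/C>>COC(=O)C[C:5]1=[N:1][S:4][C@@H:2](SC)[C@@H:3]1C`. The forecaster thought of C5 as the electrophilic end of the dipole and of S4 as its soft nucleophilic end. As drawn, from left to right, this step is a 1,3-dipolar cycloaddition of a nitrile sulfide to an alkene. Partner A is `COC(=O)C[C:5]#[N+:1][S-:4]`, which bears N1, S4 and C5, and partner B is `C/[CH:3]=[CH:2]/SC`, which bears C2 and C3.

Now read the drawing with me. In partner A, C5 carries a methylene that links it to the ester group, and a chain runs from C5 through N1 to S4. In partner B, C2 carries the thiomethyl group and C3 carries a methyl group. Two bonds form, C5-C3 and S4-C2. C3-C2 drops to a single bond, and C5-N1 goes from triple to double as drawn. The product holds a five-membered ring.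

What can you make of that with only these structures in hand? The forecaster reasoned that the thiomethyl group should feed electron density into the double bond. It expected C3 to be the nucleophilic end of the alkene and to attack C5. It expected S4 to close onto C2. The forecaster judged that the carbon end of the dipole should be much more electrophilic than the sulfur end. It expected C5-C3 to be well on its way at the saddle point while S4-C2 should lag. The forecaster reasoned that bonds to sulfur should be long, so even a lagging S4-C2 contact should be long. It guessed a length for each contact.

And the barrier? The forecaster thought of the nitrile sulfide as a high-energy and short-lived dipole. It expected a small gap between the interacting orbitals. It reasoned that the methylene should insulate the ester group from the dipole. It expected a small added cost from the methyl group on C3. It guessed a figure for the barrier above the complex of the two partners.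

Where on the path should the saddle point sit? The forecaster expected a strongly exothermic step because two sigma bonds should form from that high-energy dipole. It concluded that the transition state should lie early.

Now to the calculation, and take the geometry of the saddle point first. The optimised structure has C5-C3 at 2.16 Å at the transition state. The forecast of 2.25 Å for C5-C3 was 0.09 Å too long, which counts as a hit. And the other new contact? In the calculation the same structure has S4-C2 at 3.00 Å. The forecast of 2.60 Å for S4-C2 was 0.40 Å too short. Where do these two bonds finish? The product end of the path has C5-C3 at 1.53 Å at the product end of the path and S4-C2 at 1.86 Å.

How far have they come at the saddle point? You need one definition for that: charges are IAO charges and bond orders are Wiberg bond orders in the IAO basis, at B3LYP-D3(BJ)/def2-SVP. The computed structure shows a C5-C3 bond order of 0.31 at the transition state and an S4-C2 bond order of 0.19. The two old multiple bonds stand at a C5-N1 bond order of 2.17 and a C3-C2 bond order of 1.57.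

What about the path as a whole? The path runs in one stage, and along the path C5-C3 changes before S4-C2. The saddle point carries a synchronicity of 0.75 at the transition state. What does that come to as progress? C5-C3 has covered 32% of the way to its product bond order at the transition state, and S4-C2 has covered 19% of the way to its product bond order. On average the two forming bonds stand at 26% of their change in bond order. The blind forecast that the transition state would be early holds: the saddle point is early.

Now for the energies. What follows is electronic energy at ωB97M-V/def2-TZVP on geometries from B3LYP-D3(BJ)/def2-SVP in the gas phase wherever nothing else is named, with each barrier counted from the complex of the two partners. Over the whole step the calculation gives a reaction energy of -43.8 kcal/mol in electronic energy between the minima at the two ends of the path at ωB97M-V/def2-TZVP//B3LYP-D3(BJ)/def2-SVP in the gas phase. What is spent on reshaping the partners? The electronic distortion energy of partner A at B3LYP-D3(BJ)/def2-SVP in the gas phase, 14.8 kcal/mol, is larger than that of partner B, 5.2 kcal/mol. Set beside that is an electronic interaction energy of -20.3 kcal/mol between the two distorted partners at the transition state at B3LYP-D3(BJ)/def2-SVP in the gas phase. And the frontier orbitals? The gap from the HOMO of partner B to the LUMO of partner A at B3LYP-D3(BJ)/def2-SVP, 5.1 eV, is smaller than the gap from the HOMO of partner A to the LUMO of partner B at B3LYP-D3(BJ)/def2-SVP, 6.0 eV.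

How high is the climb itself? The calculation arrives at a barrier of 16.7 kcal/mol in electronic energy above the complex of the two partners at ωB97M-V/def2-TZVP//B3LYP-D3(BJ)/def2-SVP in the gas phase. The blind forecast of 12.0 kcal/mol for the barrier in electronic energy above the complex of the two partners at ωB97M-V/def2-TZVP//B3LYP-D3(BJ)/def2-SVP in the gas phase was 4.7 kcal/mol too low.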